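`COC(=O)[C:8](C#N)=[N+:2]=[N-:4].CCO[C:7]#[CH:6]`

Which bonds have to be made and broken among C8, N2, N4, C6 and C7 is read from the drawn step, `COC(=O)[C:8](C#N)=[N+:2]=[N-:4].CCO[C:7]#[CH:6]>>CCO[C:7]1=[CH:6][C@@:8](C#N)(C(=O)OC)[N:2]=[N:4]1`. As drawn, from left to right, this step is a 1,3-dipolar cycloaddition of a diazo compound to an alkyne. The left side holds two molecules. In the diazo compound, C8 carries a methyl ester group and a cyano group and is double-bonded to N2, which bears a formal positive charge; N2 is double-bonded to the terminal N4, which bears a formal negative charge. The alkyne has the triple bond C6-C7: C6 carries one hydrogen, and C7 carries an ethoxy group through its oxygen. The right side holds one molecule, a five-membered ring of C7, C6, C8, N2 and N4, with no formal charges. Two bonds form: C8-C6 joins the diazo carbon to the hydrogen-bearing alkyne carbon, and N4-C7 joins the terminal nitrogen to the ethoxy-bearing carbon. No bond breaks. C8-N2 drops to a single bond, and C6-C7 is a double bond in the ring, where N2 and N4 are also doubly bonded. C8 carries four different substituents in the product, namely C6, N2, the ester group and the cyano group, and the drawing specifies one configuration at that centre. Electronic energies in the gas phase are used throughout; both levels are run on one set of geometries, from B3LYP-D3(BJ)/def2-SVP; a reaction energy is the difference between the separate, relaxed molecules of the two sides. The reaction energy of this step is -49.5 kcal/mol at B3LYP-D3(BJ)/def2-SVP, -44.8 kcal/mol at B3LYP-D3(BJ)/def2-TZVP, a shift of +4.7 kcal/mol. For this class (479 counted steps), the shift has a median of +5.4 kcal/mol, eight of ten from +4.5 kcal/mol to +7.5 kcal/mol; among those counted, this step lies inside that span. As to a further step of the class, add 5.4 kcal/mol to its reaction energy at B3LYP-D3(BJ)/def2-SVP to estimate the one at B3LYP-D3(BJ)/def2-TZVP, allowing 2.1 kcal/mol, as far as that span reaches from the median; it is the shift's spread that the margin measures: how near either level comes to the true value is another matter. Applied to this step, the rule turns -49.5 kcal/mol into -44.1 kcal/mol (plus 5.4 kcal/mol); the value computed at B3LYP-D3(BJ)/def2-TZVP is -44.8 kcal/mol; the difference, 0.7 kcal/mol, is inside the margin. This step's reaction energy is better taken from ωB97M-V/def2-TZVP, which on the same geometries gives -53.1 kcal/mol.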